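Student: If a paper quotes one barrier for this step, how does that number depend on the level named beside it?

Tutor: Let us look at the molecules before any number. The imine `[H]/[N:1]=[CH:5]\C` has N1 doubly bonded to C5; N1 carries a hydrogen, and C5 carries a hydrogen and a methyl group. Its partner `O=[CH:4][NH:9]O` has the formyl carbon C4, with its oxygen and its hydrogen, attached to N9, and N9 bears a hydrogen and a hydroxyl group. In the product `C[C@@H:5]([NH:1][NH:9]O)[CH:4]=O` the formyl group stands on C5 and the nitrogen with the hydroxyl group stands on N1. Reading one side against the other, C5-C4 forms, N1-N9 forms, N9-C4 breaks, and C5-N1 drops to a single bond. In effect the imine double bond is inserted between C4 and N9. At the saddle point the reacting atoms C5, N1, N9 and C4 form a ring of four atoms. That saddle point, and the minima on both sides of it, were optimised at B3LYP-D3(BJ)/def2-SVP in the gas phase; each other level is a single point on those structures.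

Two things are open. How high is the barrier at each level? And by how much, and in which direction, does each of them differ from the value at the geometry's own level?

A convention comes before the energies: barriers are counted from the separated molecules; unless something else is named they are given in electronic energy, in the gas phase, at B3LYP-D3(BJ)/def2-SVP. As for the heights, keeping the structures of the saddle point and of the minima on both sides as B3LYP-D3(BJ)/def2-SVP gave them, the barrier in electronic energy above the separated molecules in the gas phase is 62.7 kcal/mol at B3LYP-D3(BJ)/def2-SVP, 68.1 kcal/mol at B3LYP/def2-SVP, 72.0 kcal/mol at M06-2X/def2-TZVP and 70.6 kcal/mol at ωB97M-V/def2-TZVP.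

Now the shifts, in the same order of levels. With the same basis set, in electronic energy in the gas phase, the change from B3LYP-D3(BJ)/def2-SVP to B3LYP/def2-SVP//B3LYP-D3(BJ)/def2-SVP raises the barrier, counted from the separated molecules, by 5.4 kcal/mol. For the next level, in electronic energy in the gas phase, the change from B3LYP-D3(BJ)/def2-SVP to M06-2X/def2-TZVP//B3LYP-D3(BJ)/def2-SVP raises the barrier, counted from the separated molecules, by 9.3 kcal/mol. Finally, in electronic energy in the gas phase, the change from B3LYP-D3(BJ)/def2-SVP to ωB97M-V/def2-TZVP//B3LYP-D3(BJ)/def2-SVP raises the barrier, counted from the separated molecules, by 7.9 kcal/mol.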